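`C[C:5]#[N+:7][CH-:9]/[C:3](C1OCCO1)=[N:8]/C`

Look at C5 and N8 in `C[C:5]#[N+:7][CH-:9]/[C:3](C1OCCO1)=[N:8]/C>>C[c:5]1[n:7][cH:9][c:3](C2OCCO2)[n:8]1C`: which bonds have to be made and which broken? As drawn, from left to right, this step is a ring closure of a C-imidoyl nitrile ylide to an imidazole. C5-N8 forms, the one new bond on the product side, and no bond between two labelled atoms is gone. What is the molecule on the left? It carries a formal positive charge on N7 and a formal negative charge on C9. C5 bears a methyl group and is triple-bonded to N7; N7 is joined to C9, which bears one hydrogen; C9 is joined to C3; and C3 is double-bonded to N8, which bears the second methyl group. What else sits at the reacting atoms? C3 carries a dioxolane ring, attached through the carbon between its two oxygens. And on the right? The product is a neutral imidazole. Its new ring has five members, three carbons and two nitrogens. How do the other bonds read in a Kekulé drawing of it? C9-C3 rises to a double bond, C3-N8 drops to a single bond, and C5-N7 drops to a double bond.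

Electronic energies in the gas phase are used throughout; by reaction energy is meant the difference between the reactant and the product, each at its lowest located minimum; the two levels differ in how the energy is computed, not in the structures: the geometries are those of B3LYP-D3(BJ)/def2-SVP. At B3LYP-D3(BJ)/def2-SVP this step's reaction energy is -63.8 kcal/mol; at B3LYP-D3(BJ)/def2-TZVP it is -61.0 kcal/mol: a shift of +2.8 kcal/mol. Among the 43 steps counted for this class, the shift has its median at +3.0 kcal/mol; +2.6 kcal/mol to +3.6 kcal/mol holds eight of ten; this step is among those counted and lies inside that span. For a further step in this class, the class's rule gives that step's reaction energy at B3LYP-D3(BJ)/def2-TZVP as the one at B3LYP-D3(BJ)/def2-SVP plus 3.0 kcal/mol, usually to within 0.6 kcal/mol, as far as that span reaches from the median; that margin is on the change of level alone. Worked on this step, -63.8 kcal/mol plus 3.0 kcal/mol makes -60.8 kcal/mol, against -61.0 kcal/mol at B3LYP-D3(BJ)/def2-TZVP, 0.2 kcal/mol away, inside the margin.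

How often such an estimate holds was counted on some computed cases of the class; for further cases it may hold less often.

This step's reaction energy is better taken from ωB97M-V/def2-TZVP, which on the same geometries gives -70.6 kcal/mol.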